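`C=[CH:8][CH2:5][C@@:7](N)(O)[NH:6]C`

Start with the ring of four atoms in which the bonds change at the saddle point, C5, C7, N6 and C8, and keep your eye on them as you read the reaction: `C=[CH:8][CH2:5][C@@:7](N)(O)[NH:6]C>>N[C:7](O)=[CH2:5].C=[CH:8][NH:6]C`. What changes in this step is this: a carbon-nitrogen bond forms, a carbon-carbon bond breaks, a carbon-nitrogen bond breaks and a carbon-carbon single bond becomes a double bond; the class of this step holds steps that start from one molecule, taken from two public data sets and computed anew, that share one pattern of such changes with it. Of a structure only the changing bonds, and which of them have an atom in common, decide on membership; 10 non-hydrogen atoms is the largest member's size.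

What are you looking at in the reactant? It is one open chain. C7 is a stereocentre with four different substituents: an amino group, a hydroxyl group, the nitrogen N6 and the methylene carbon C5. N6 carries a methyl group and one hydrogen. C5 links C7 to C8, and C8 is the inner carbon of a vinyl group. Which bonds change? N6 starts on C7 and ends on C8: C7-N6 breaks and N6-C8 forms. C5-C8 breaks as well, and C7-C5 rises to a double bond. How many molecules do you get out? Two. In `[CH2:5]=[C:7](N)O`, the new double bond joins C5, now a methylene end, to C7, which bears the amino and hydroxyl groups. In `C=CNC`, the vinyl group now stands on the nitrogen that carries the methyl group.

Measured from the minimum at the reactant end of the path, the two barriers share one level, B3LYP-D3(BJ)/def2-SVP in the gas phase, which also gave geometries and harmonic frequencies; in this class one molecule passes through the saddle point. Zero-point energy is what a molecule's vibrations keep at absolute zero; a barrier takes in its change from starting point to saddle point. This step's barrier is 68.9 kcal/mol in electronic energy and 66.3 kcal/mol with zero-point energy: a correction of -2.6 kcal/mol. Counted over 387 of the class's steps, the correction has a median of -2.6 kcal/mol; the middle four fifths reach from -3.4 kcal/mol to -1.6 kcal/mol; the step told here lies inside that range. A margin of 1.0 kcal/mol around the electronic barrier less 2.6 kcal/mol took in at least four in five of these steps: keep it for a further step. Checked on this step itself: 66.3 kcal/mol from the rule, 66.3 kcal/mol from the calculation, a distance of 0.0 kcal/mol, inside the margin.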